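`O=[C:9]1[CH2:4]/[C:1](=C\OC(F)(F)F)[O:8]1>>O=[C:9]=[O:8].FC(F)(F)OC=[C:1]=[CH2:4]`

`O=[C:9]1[CH2:4]/[C:1](=C\c2ccoc2)[O:8]1>>O=[C:9]=[O:8].C(c1ccoc1)=[C:1]=[CH2:4]`

The two reactions drawn here belong to one class: read from left to right, each is a loss of carbon dioxide from a 4-alkylidene beta-lactone to an allene.

One group is swapped between the two drawings: the trifluoromethoxy member has a trifluoromethoxy group where the 3-furyl member has a 3-furyl ring. Each reactant is a four-membered lactone. Going round the ring: C9 is the carbonyl carbon, C4 a methylene, C1 an alkene carbon, and O8 the ring oxygen that closes back onto C9. C1 has a double bond out of the ring to a carbon with one hydrogen, and that outer carbon, which has no label, holds the changed group. In the trifluoromethoxy member the link runs through the oxygen of the group, whose carbon has three fluorines. In the 3-furyl member it runs through a carbon of a five-membered ring with one oxygen, one atom removed from that oxygen. The group stands next to C1, an atom with a bond that breaks. In both reactions C4-C9 breaks and O8-C1 breaks. C4-C1 rises to a double bond and C9-O8 rises to a double bond. C9 departs with both its oxygens as carbon dioxide, the same product for both members. The other product is an allene: the methylene end C4, then C1, then the outer carbon with its group, trifluoromethoxy or 3-furyl.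

Which barrier is the lower is said only for gaps over 1.0 kcal/mol; either member's barrier starts from the reactant at its lowest located minimum; both levels are asked on one set of geometries, optimised at B3LYP-D3(BJ)/def2-SVP; every barrier below is an electronic energy in the gas phase.

At B3LYP-D3(BJ)/def2-SVP the barrier is 52.3 kcal/mol for the trifluoromethoxy member and 48.8 kcal/mol for the 3-furyl member: the 3-furyl member has the lower one, by 3.5 kcal/mol.

The trifluoromethoxy member's barrier stands at 56.0 kcal/mol and the 3-furyl member's at 51.9 kcal/mol at ωB97M-V/def2-TZVP, a gap of 4.1 kcal/mol with the 3-furyl member as the lower.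

Going from B3LYP-D3(BJ)/def2-SVP to ωB97M-V/def2-TZVP, the barrier of the trifluoromethoxy member moves by +3.7 kcal/mol, that of the 3-furyl member by +3.1 kcal/mol; the 3-furyl member's barrier less the trifluoromethoxy member's makes a gap of -3.5 kcal/mol before the change and of -4.1 kcal/mol after, a move of 0.6 kcal/mol.

Across 48 counted pairs of 48 reactions in this class, the sizes of the moves have these medians: 3.9 kcal/mol for a barrier, 0.3 kcal/mol for a gap; for eight of ten gaps the move is 0.5 kcal/mol or less; the order that is called at B3LYP-D3(BJ)/def2-SVP, in 35 pairs, stands at ωB97M-V/def2-TZVP in 32, is turned round in none and is too close to call in 3; the count holds this pair too.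

If a further pair of this class is in question, carry the gap over from B3LYP-D3(BJ)/def2-SVP to ωB97M-V/def2-TZVP unchanged and allow 0.5 kcal/mol, which covers eight cases of ten; a single barrier is another matter: its median move, 3.9 kcal/mol, is at least twice the gap's, 0.3 kcal/mol; none of these numbers says how accurate either level is.

With 0.6 kcal/mol, the move of this pair's gap lies beyond the 0.5 kcal/mol that eight of ten keep; the 3-furyl member has the lower barrier at B3LYP-D3(BJ)/def2-SVP and at ωB97M-V/def2-TZVP alike: the order holds.

How often such an estimate holds was counted on some computed cases of the class; for further cases it may hold less often.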